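Take the isopropyl member as drawn: `CC(C)[C@H:1]([CH:7]=[CH2:4])[N+:3](C)(C)[O-:2]>>CC(C)/[CH:1]=[CH:7]/[CH2:4][O:2][N:3](C)C`. C1 carries a hydrogen, the isopropyl group, the alkene carbon C7 and the nitrogen N3. N3 bears two methyl groups and the negatively charged oxygen O2, and it has a formal positive charge. C4 is the terminal carbon of the alkene. The second member, `[CH2:4]=[CH:7][C@@H:1](C(C)(C)C)[N+:3](C)(C)[O-:2]`, is the same molecule with a tert-butyl group on C1.

What must change? C4-O2 forms and C1-N3 breaks, while C4-C7 drops to a single bond and C7-C1 rises to a double bond. The varied group stands directly on C1, an atom that loses its bond to N3. The two members differ by one methyl group within that group.

What would you forecast from the structures alone? The forecaster pictured the tert-butyl group pressed against the two methyl groups on N3 in the reactant. It reasoned that this pressure would ease as C1-N3 lengthened and C1 flattened. It expected the group to stay close to O2 at the transition state and that this would offset part of the gain. It also thought that the isopropyl group could rotate to relieve its own pressure. The forecaster concluded that the tert-butyl member would have the lower barrier and guessed a figure for the gap.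

What follows is electronic energy at ωB97M-V/def2-TZVP on geometries from B3LYP-D3(BJ)/def2-SVP in the gas phase, with each barrier counted from the reactant at its lowest located minimum, wherever nothing else is named. The blind forecast that the tert-butyl member would have the lower barrier holds: the barrier in electronic energy above the reactant at its lowest located minimum at ωB97M-V/def2-TZVP//B3LYP-D3(BJ)/def2-SVP in the gas phase for the isopropyl member, 20.1 kcal/mol, is higher than that for the tert-butyl member, 16.0 kcal/mol. As for the size of the gap, the blind forecast of 1.5 kcal/mol for the gap by which the tert-butyl member would lie below the other, both barriers taken in electronic energy above the reactant at its lowest located minimum at ωB97M-V/def2-TZVP//B3LYP-D3(BJ)/def2-SVP in the gas phase, came out 2.6 kcal/mol too small. Put as one step from member to member, the barrier in electronic energy above the reactant at its lowest located minimum at ωB97M-V/def2-TZVP//B3LYP-D3(BJ)/def2-SVP in the gas phase of the tert-butyl member lies 4.1 kcal/mol below that of the isopropyl member.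

Now look at each transition state, one bond at a time. Bond orders are Wiberg bond orders in the IAO basis and charges are IAO charges, at B3LYP-D3(BJ)/def2-SVP. Start with C1-N3, the bond on the carbon that bears the varied group. The share of its change in bond order that C1-N3 has made at the transition state of the isopropyl member, 52%, is larger than that at the transition state of the tert-butyl member, 37%. Then C4-O2, the bond at the terminal carbon. The share of its change in bond order that C4-O2 has made at the transition state of the tert-butyl member, 11%, is smaller than that at the transition state of the isopropyl member, 22%. How do the two bonds stand within each member? At the transition state of the isopropyl member, C1-N3 is further along than C4-O2, and C1-N3 is further along than C4-O2 at the transition state of the tert-butyl member. The transition state is early in both members.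

What about the charges? Take O2 and N3, the two atoms of the unit that is moving. The charge on O2 at the transition state of the tert-butyl member, -0.56 e, is more negative than that at the transition state of the isopropyl member, -0.51 e, and the charge on N3 at the transition state of the isopropyl member, 0.19 e, is more negative than that at the transition state of the tert-butyl member, 0.23 e. On the carbon side, the two members are about the same in the charge on C4 and the charge on C1, all at the transition state.

Where does the step end? The reaction energy in electronic energy between the reactant and the product, each at its lowest located minimum at ωB97M-V/def2-TZVP//B3LYP-D3(BJ)/def2-SVP in the gas phase for the tert-butyl member, -19.6 kcal/mol, is lower than that for the isopropyl member, -14.5 kcal/mol.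

What do the barriers look like on the method that supplied the geometries? The barrier in electronic energy above the reactant at its lowest located minimum at B3LYP-D3(BJ)/def2-SVP in the gas phase for the isopropyl member, 10.8 kcal/mol, is higher than that for the tert-butyl member, 9.6 kcal/mol.

And the share of its change in bond order that C4-O2 has made, how does it go with the barrier in this pair?

In this pair the lower barrier in electronic energy above the reactant at its lowest located minimum at ωB97M-V/def2-TZVP//B3LYP-D3(BJ)/def2-SVP in the gas phase goes with the smaller share of its change in bond order that C4-O2 has made at the transition state.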